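`N[CH-:9][N+:7](O)=[CH2:8].[CH4:5]`

The bonds to be made and broken at C9, C8, C5 and H5 can be read from the reaction as drawn: `N[CH-:9][N+:7](O)=[CH2:8].[CH4:5]>>N[CH:9]([N:7](O)[CH3:8])[CH3:5]`.

In this step a carbon-carbon bond forms, a carbon-hydrogen bond forms, a carbon-hydrogen bond breaks and a carbon-nitrogen double bond becomes a single bond; the steps of its class, steps that start from two molecules, taken from a public data set and computed anew, all share this pattern of bonds between the same elements. Membership goes by the changing bonds and by which of them share an atom, not by what else the molecules bear; the largest member has 10 non-hydrogen atoms.

C9-C5 and C8-H5 have to be made, and C5-H5 has to be broken. One molecule is an open chain. Its methylene end, C8, carries two hydrogens and a double bond to N7. N7 carries the formal positive charge and a hydroxy group, and a single bond joins it to C9. C9 carries the formal negative charge, one hydrogen and an amino group. The other molecule is methane: C5 is its carbon, and H5 is one of its four hydrogens. Methane is split across the chain in the same step, with C5 going to C9 and H5 going to C8. Both of these chain carbons are bonded to N7, so the new bonds land on either side of that nitrogen. In the product, C9 bears a new methyl group, built on C5, beside its hydrogen and amino group, and C8 is now a methyl group that includes H5. N7 is a neutral nitrogen with three single bonds, and neither formal charge remains.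

Both barriers are electronic energies in the gas phase, counted from the separated molecules, on geometries from B3LYP-D3(BJ)/def2-SVP. Between B3LYP/def2-SVP and B3LYP-D3(BJ)/def2-SVP this step's barrier moves by -4.4 kcal/mol: from 33.9 kcal/mol to 29.5 kcal/mol. Among the 78 steps of its class computed alike the median move is -5.6 kcal/mol; between -7.5 kcal/mol and -4.2 kcal/mol lie eight of ten: this step lies inside that span. Take the barrier at B3LYP/def2-SVP of a next step computed alike and add the median of its class; the barrier at B3LYP-D3(BJ)/def2-SVP should lie within 1.9 kcal/mol of that: the sum lay that near in eight of ten or more of the steps counted. This step's own barriers, 33.9 kcal/mol at B3LYP/def2-SVP and 29.5 kcal/mol at B3LYP-D3(BJ)/def2-SVP, differ by 4.4 kcal/mol; with the median added the sum reads 28.3 kcal/mol and misses by 1.2 kcal/mol: within the allowance. This step is one of the 78 steps counted.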